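Start with the structures as drawn. The methyl member pairs the diene `C[C:7]1=[CH:2]CC[CH:3]=[CH:1]1` with formaldehyde, `[CH2:4]=[O:6]`, and gives the bridged ether `C[C:7]1=[CH:1][C@@H:3]2CC[C@H:2]1[CH2:4][O:6]2`. The cyano member uses `N#C[C:7]1=[CH:2]CC[CH:3]=[CH:1]1` and gives `N#C[C:7]1=[CH:1][C@H:3]2CC[C@@H:2]1[CH2:4][O:6]2`. The diene unit runs C2, C7, C1, C3. C2-C4 forms and C3-O6 forms. C7-C1 rises to a double bond, while C2-C7, C1-C3 and C4-O6 drop to single bonds. The group that varies sits on C7, an inner carbon of the diene. C7 takes no new bond itself, but it is joined directly to C2, the end that bonds to the carbonyl carbon C4.

The forecaster reasoned that electron density would flow from the diene into the carbonyl partner. Anything that enriches the diene at C2 should then help the reaction along. The forecaster thought that a methyl group on C7 would push density toward C2. It reasoned that a cyano group would pull density out of the diene and would also stabilise it by extending the conjugation. The forecaster judged that the size of either group would count for nothing against a partner as small as formaldehyde. The methyl member was therefore expected to have the lower barrier. The forecaster argued that a group on an inner carbon would be felt in a damped way, so the gap should be moderate.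

A word on the convention: barriers are counted from the separated molecules; unless something else is named they are given in electronic energy, in the gas phase, at ωB97M-V/def2-TZVP//B3LYP-D3(BJ)/def2-SVP. As to which member comes out where, the blind forecast that the methyl member would have the lower barrier holds: the barrier in electronic energy above the separated molecules at ωB97M-V/def2-TZVP//B3LYP-D3(BJ)/def2-SVP in the gas phase for the methyl member, 19.4 kcal/mol, is lower than that for the cyano member, 21.5 kcal/mol. For the size of the difference, the blind forecast of 3.0 kcal/mol for the gap by which the methyl member would lie below the other, both barriers taken in electronic energy above the separated molecules at ωB97M-V/def2-TZVP//B3LYP-D3(BJ)/def2-SVP in the gas phase, came out 0.9 kcal/mol too large, which counts as a hit. Set side by side, the barrier in electronic energy above the separated molecules at ωB97M-V/def2-TZVP//B3LYP-D3(BJ)/def2-SVP in the gas phase of the cyano member lies 2.1 kcal/mol above that of the methyl member.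

Now the two transition states. Before any charge is quoted: by bond order is meant the Wiberg bond order in the IAO basis, by charge the IAO charge, at B3LYP-D3(BJ)/def2-SVP. The varied group stands next to C2, and there the charge on C2 at the transition state of the methyl member, -0.14 e, is more negative than that at the transition state of the cyano member, -0.11 e. At the other end of the carbonyl partner, the charge on O6 at the transition state of the methyl member, -0.47 e, is more negative than that at the transition state of the cyano member, -0.44 e. Beyond these two atoms, the two members are about the same in the mean share of their change in bond order that the two forming bonds have made, the charge on C3 and the charge on C4, all at the transition state. On the position along the path, the transition state is early in both members. For the two new bonds, at the transition state of the methyl member, C3-O6 is less advanced than C2-C4. How evenly the bonds change is given as a synchronicity of 0.76 at the transition state of the methyl member and a synchronicity of 0.81 at the transition state of the cyano member. Where the step ends is the next thing to look at: the reaction energy in electronic energy between the separate, relaxed molecules of the two sides at ωB97M-V/def2-TZVP//B3LYP-D3(BJ)/def2-SVP in the gas phase for the methyl member, -25.6 kcal/mol, and that for the cyano member, -24.8 kcal/mol, are about the same. With the energies taken from the geometry optimisation itself, the barrier in electronic energy above the separated molecules at B3LYP-D3(BJ)/def2-SVP in the gas phase for the methyl member, 14.1 kcal/mol, is lower than that for the cyano member, 15.7 kcal/mol.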